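The two reactants carry the same skeleton: `C/[C:7](N)=[C:9](O)\[CH:3]=[CH:2]/N` in the hydroxy member and `C/[C:7](N)=[CH:9]\[CH:3]=[CH:2]/N` in the hydrogen member. In each, C7 bears a methyl group and an amino group, C2 bears an amino group and a hydrogen atom, and C3 bears a hydrogen atom only. The single difference lies on C9, where a hydroxy group replaces a hydrogen atom. C9 is an inner atom of the four-carbon chain and a direct neighbour of C7, one of the two chain ends that become joined. The ring closure is written `C/[C:7](N)=[C:9](O)\[CH:3]=[CH:2]/N>>C[C:7]1(N)[C:9](O)=[CH:3][CH:2]1N` for the hydroxy member and `C/[C:7](N)=[CH:9]\[CH:3]=[CH:2]/N>>C[C@:7]1(N)[C@@H:2](N)[CH:3]=[CH:9]1` for the hydrogen member. C7-C2 forms and closes a ring of four atoms. C9-C7 drops to a single bond, C3-C2 drops to a single bond, and C9-C3 rises to a double bond. What does a group on C9 do to the height of the barrier? What does it do to the charges on the two carbon atoms that become bonded, and to the energy of the ring that results? For the energies, the level is ωB97M-V/def2-TZVP//B3LYP-D3(BJ)/def2-SVP in the gas phase and the energies are given in electronic energy, unless something else is named; a barrier is counted from the minimum at the reactant end of the path. The calculation gives the answer to the opening question directly: from the hydrogen member to the hydroxy member the barrier in electronic energy above the minimum at the reactant end of the path at ωB97M-V/def2-TZVP//B3LYP-D3(BJ)/def2-SVP in the gas phase goes down by 3.0 kcal/mol, from 49.3 kcal/mol to 46.3 kcal/mol. As to the place of the saddle point on the path, the transition state is central in both members. The varied group stands next to C7. The charge on that atom is the one to ask about at once, and here the charges are IAO charges and the bond orders are of Wiberg's kind, in the IAO basis, at B3LYP-D3(BJ)/def2-SVP. According to the calculation, the charge on C7 at the transition state of the hydroxy member, 0.08 e, is more negative than that at the transition state of the hydrogen member, 0.12 e. C2, the other end of the new bond, lies two atoms away from the varied position along the chain, and there the calculation finds that the charge on C2 at the transition state of the hydrogen member, -0.06 e, is more negative than that at the transition state of the hydroxy member, -0.02 e. At the product end, the calculation finds that the reaction energy in electronic energy between the minima at the two ends of the path at ωB97M-V/def2-TZVP//B3LYP-D3(BJ)/def2-SVP in the gas phase for the hydrogen member, 15.9 kcal/mol, is higher than that for the hydroxy member, 12.1 kcal/mol. Which charge on C7 goes with which barrier in these two members? In this pair the lower barrier in electronic energy above the minimum at the reactant end of the path at ωB97M-V/def2-TZVP//B3LYP-D3(BJ)/def2-SVP in the gas phase goes with the less positive charge on C7 at the transition state.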